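`C[C:3](C)=[CH:4]Br.Fc1cc(F)cc([C:1](=[O:6])[O:8][OH:9])c1>>C[C:3]1(C)[C@H:4](Br)[O:9]1.Fc1cc(F)cc([C:1]([OH:6])=[O:8])c1`

`C[C:3](C)=[CH:4][N+](=O)[O-].Fc1cc(F)cc([C:1](=[O:6])[O:8][OH:9])c1>>C[C:3]1(C)[C@@H:4]([N+](=O)[O-])[O:9]1.Fc1cc(F)cc([C:1]([OH:6])=[O:8])c1`

Taken from left to right as drawn, the one reaction is an epoxidation of an alkene by a peracid (the Prilezhaev reaction) and so is the other.

Both members use the same oxidant, the peracid `[O:6]=[C:1]([O:8][OH:9])c1cc(F)cc(F)c1`, whose C1 carries a benzene ring with two fluorines, and both alkenes have two methyl groups on C3. On the left-hand side of the bromo member that peracid stands beside the alkene `CC(C)=CBr`; on the left-hand side of the nitro member it stands beside the alkene `CC(C)=C[N+](=O)[O-]`. The right-hand side of each member holds two molecules: an epoxide, `CC1(C)O[C@H]1Br` in the bromo member and `CC1(C)O[C@@H]1[N+](=O)[O-]` in the nitro member, and the carboxylic acid `O=C(O)c1cc(F)cc(F)c1`.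

The bond changes are the same in both members. At the alkene, C3-O9 and C4-O9 are new bonds, so C3, C4 and O9 make a three-membered ring, and C3-C4 drops to a single bond. At the peracid, O9-O8 and O9-H9 are lost and H9-O6 is a new bond. C1-O6 drops to a single bond, and O8-C1 rises to a double bond, so O6 is the acid's hydroxyl oxygen and O8 its carbonyl oxygen.

The one group changed is the substituent on C4: a bromine atom in the bromo member, and in the nitro member a nitro group, bound through its nitrogen. On the left-hand side it sits on an alkene carbon, on the right-hand side on a ring carbon of the epoxide, and on each side C4 is itself an atom whose bonds change.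

At neither level is a structure relaxed again: reactants and products stand as optimised at B3LYP-D3(BJ)/def2-SVP; neither the kind of energy nor the medium changes: each number is an electronic reaction energy in the gas phase; both reaction energies are defined alike: the difference between the separate, relaxed molecules of the two sides, with the left-hand side subtracted; two reaction energies within 1.0 kcal/mol of each other are too close to call; otherwise the more negative one is named as the lower.

Taken at B3LYP-D3(BJ)/def2-SVP, the reaction energy is -51.8 kcal/mol in the bromo member's case and -50.6 kcal/mol in the nitro member's; the difference comes to 1.2 kcal/mol, and the lower value belongs to the bromo member.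

The bromo member's reaction energy at ωB97M-V/def2-TZVP amounts to -53.6 kcal/mol, the nitro member's to -53.0 kcal/mol; neither is named as the lower, since 0.6 kcal/mol is too close to call.

Run the nitro member's reaction forwards and the bromo member's backwards, on paper: the energy of that exchange is the nitro member's reaction energy less the bromo member's.

The shifts from B3LYP-D3(BJ)/def2-SVP to ωB97M-V/def2-TZVP are -1.8 kcal/mol (the bromo member) and -2.4 kcal/mol (the nitro member); that takes the difference from +1.2 kcal/mol to +0.6 kcal/mol: a change of 0.6 kcal/mol.

For this class the count runs over 570 pairs, which draw on 412 reactions: a pair's difference changes by a median of 0.2 kcal/mol, against 1.8 kcal/mol for a reaction energy alone, both as sizes; in eight pairs out of ten the change is 0.5 kcal/mol or less; a lower member is named at B3LYP-D3(BJ)/def2-SVP in 314 pairs; at ωB97M-V/def2-TZVP that member stays lower in 289, gives way in none, and the call is too close in 25; this pair was itself counted.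

On a further pair from this class, estimate the difference at ωB97M-V/def2-TZVP by the one at B3LYP-D3(BJ)/def2-SVP; eight times out of ten the two lie within 0.5 kcal/mol; in 289 of the 314 ranked pairs the lower member stays the same; one reaction energy alone shifts by 1.8 kcal/mol in the median, at least double the 0.2 kcal/mol of a difference; the counts compare one setting with the other and give no verdict on either level.

Carried over unchanged, this pair's difference would be off by 0.6 kcal/mol, outside the 0.5 kcal/mol allowed; the ranking that can be given at B3LYP-D3(BJ)/def2-SVP, with the bromo member lower, is too close to call at ωB97M-V/def2-TZVP.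

How often such an estimate holds was counted on some computed cases of the class; for further cases it may hold less often.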